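Notes to self on the ethylene insertion, forecast against calculation. What the forecaster could see: the two drawn reactants, the drawn product, the list of bonds that change, and the method to be used. What it could not see: any energy, any length, any bond order. The whole step is `[CH2:6]=[CH2:4].NC(=O)[C:7](=O)[C:5](N)=O>>NC(=O)[C:7](=O)[CH2:4][CH2:6][C:5](N)=O`.

From the drawing alone: C5 and C7 are neighbours in the three-carbonyl chain. C7 is the middle ketone carbon and C5 is the carbon of one amide group. The alkene carbons C4 and C6 end up between them. C4-C7 forms, C6-C5 forms, C5-C7 breaks, and C4-C6 drops to a single bond. The reacting atoms make a ring of four atoms at the transition state. For naming, partner A is `NC(=O)[C:7](=O)[C:5](N)=O`, which bears C5 and C7, and partner B is `[CH2:6]=[CH2:4]`, which bears C4 and C6.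

Now the forecast, in short. The forecaster pictured all the bond changes happening in one four-centre event. It reasoned that orbital symmetry disfavours such a closed four-atom exchange, so the saddle point should be electronically poor. The forecaster thought that the bond between the two carbonyl carbons would have to stretch a good deal before the new bonds could pay anything back. It reasoned that the carbonyl oxygens on both carbons could spread whatever radical or charge character develops, and that the amide nitrogen would help at C5. To the forecaster this should make the stretching cheaper than in a plain alkane. It argued that the alkene has nothing on it to support the new bonds. The barrier was therefore expected to lie well above ordinary pericyclic values, yet below what a bare alkane insertion would need. For the geometry the forecaster pictured a roughly rectangular arrangement, with the breaking bond expected to be somewhat longer than the forming bond at the amide carbon. The forecaster judged that breaking and making would both be about midway and that the product would be only moderately more stable, so it guessed a central transition state.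

Now the calculated structure, geometry before energy. I start with the bond that has to go. The optimised path starts with C5-C7 at 1.55 Å at the reactant end of the path, and the saddle point has C5-C7 at 1.94 Å at the transition state. For this breaking bond, the forecast of 2.20 Å for C5-C7 was 0.26 Å too long.

Next the two new bonds. At the ketone carbon the saddle point shows C4-C7 at 1.75 Å, on its way to C4-C7 at 1.51 Å at the product end of the path. At the amide carbon I find C6-C5 at 2.33 Å at the transition state, against C6-C5 at 1.53 Å at the product end of the path. The blind forecast of 2.12 Å for C6-C5 at the transition state was 0.21 Å too short. Worth writing down for the shape of the four-atom ring: C4-C7 at the transition state, 1.75 Å, is shorter than C6-C5, 2.33 Å.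

How far has each bond come? A convention to note here: the charges are IAO charges and the bond orders are of Wiberg's kind, in the IAO basis, at B3LYP-D3(BJ)/def2-SVP. On that measure, C4-C7 has made 60% of its change in bond order at the transition state, and C6-C5 has made 17% of its change in bond order. For the bond being given up, C5-C7 has made 48% of its change in bond order. The alkene bond is still there as C4-C6 with a bond order of 1.27. As for the sequence of the two new bonds, along the path C6-C5 lags behind C4-C7, and the path has a single stage. Over the set, on average the three forming and breaking bonds stand at 42% of their change in bond order at the transition state. On the position of the saddle point, the blind forecast that the transition state would be central holds: the saddle point is central.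

Electron flow between the molecules is also worth a line: partner A has taken up 0.24 e of charge at the transition state. The frontier orbitals point the same way, because the gap from the HOMO of partner A to the LUMO of partner B at B3LYP-D3(BJ)/def2-SVP, 7.1 eV, is larger than the gap from the HOMO of partner B to the LUMO of partner A at B3LYP-D3(BJ)/def2-SVP, 4.6 eV.

Finally the energies. The convention for everything below: what follows is electronic energy at ωB97M-V/def2-TZVP on geometries from B3LYP-D3(BJ)/def2-SVP in the gas phase wherever nothing else is named, with each barrier counted from the separated molecules. Where does the cost sit? At the level of the geometry, the 49.5 kcal/mol of electronic energy to distort partner A, the 7.8 kcal/mol of electronic energy to distort partner B and the electronic interaction energy of -9.6 kcal/mol between them add up to the barrier of 47.7 kcal/mol in electronic energy above the separated molecules at B3LYP-D3(BJ)/def2-SVP in the gas phase. The single-point energy on that geometry leaves a 51.2 kcal/mol barrier in electronic energy above the separated molecules at ωB97M-V/def2-TZVP//B3LYP-D3(BJ)/def2-SVP in the gas phase. Regarding the height, the blind forecast of 62.0 kcal/mol for the barrier in electronic energy above the separated molecules at ωB97M-V/def2-TZVP//B3LYP-D3(BJ)/def2-SVP in the gas phase was 10.8 kcal/mol too high.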